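The cyclopropyl member: `C[Si:3](C)(C)[CH2:6][C:4](C1CC1)=[O:5]>>C[Si:3](C)(C)[O:5][C:4](C1CC1)=[CH2:6]`. The methoxycarbonyl member: `COC(=O)[C:4](=[O:5])[CH2:6][Si:3](C)(C)C>>COC(=O)[C:4]([O:5][Si:3](C)(C)C)=[CH2:6]`. As drawn, from left to right, either reaction is a 1,3-shift of a silyl group from carbon to oxygen.

Both reactants contain the same four-atom chain: the silicon atom Si3, which carries three methyl groups, is bonded to the methylene carbon C6; C6 is bonded to the carbonyl carbon C4; and C4 is double-bonded to O5. The changes in this chain are also common to both reactions. The Si3-O5 bond forms and the Si3-C6 bond breaks, which moves the trimethylsilyl group from carbon to oxygen. C6-C4 rises to a double bond, and C4-O5 drops to a single bond. The one group that is changed stands directly on a reacting atom: C4, whose bonds to C6 and O5 change order. In the cyclopropyl member, C4 carries a cyclopropyl group. This group is a three-membered carbon ring. In the methoxycarbonyl member, C4 carries a methoxycarbonyl group, an ester group attached through its own carbonyl carbon. Each product is a silyl enol ether: C4 bears the varied group, is double-bonded to the terminal methylene carbon C6, and is single-bonded to O5, which is bonded to Si3.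

The energies in both media rest on the geometries optimised in the gas phase; either member's barrier starts from the reactant at its lowest located minimum; the numbers compared are electronic energies at B3LYP-D3(BJ)/def2-SVP; which barrier is the lower is said only for gaps over 1.0 kcal/mol. The cyclopropyl member comes to a barrier of 34.1 kcal/mol in the gas phase, the methoxycarbonyl member to one of 37.3 kcal/mol; the gap is 3.2 kcal/mol, and the lower barrier is the cyclopropyl member's. In a conductor-like polarizable continuum model of acetonitrile the barrier is 35.9 kcal/mol for the cyclopropyl member and 37.9 kcal/mol for the methoxycarbonyl member, a gap of 2.0 kcal/mol with the cyclopropyl member as the lower. With the change of medium the cyclopropyl member's barrier moves by +1.8 kcal/mol and the methoxycarbonyl member's by +0.6 kcal/mol; the gap, the methoxycarbonyl member's barrier less the cyclopropyl member's, goes from +3.2 kcal/mol to +2.0 kcal/mol: a move of 1.2 kcal/mol. Taking the counted pairs of the class together, 150 pairs of 150 reactions, by size, the median move is 0.7 kcal/mol for a barrier and 0.5 kcal/mol for a gap, and eight gaps of ten move by 1.0 kcal/mol or less; of the 98 pairs with a called gap in the gas phase the order is the same in the conductor-like model of acetonitrile for 89, the other way round for none and too close to call for 9; the class's count takes in this pair too. With a further pair of the class in view, what the gap is in the gas phase serves as the estimate in the conductor-like model of acetonitrile, and eight of ten stay within 1.0 kcal/mol of that; against a gap's 0.5 kcal/mol, a barrier's own median move is 0.7 kcal/mol: more, but not twice as much; what is counted is what the change of medium does to a pair's gap, not the error of the continuum model. The gap of this pair moves by 1.2 kcal/mol, which lies beyond the 1.0 kcal/mol that covers eight cases of ten; the order of the two holds, with the cyclopropyl member the lower in the gas phase as in the conductor-like model of acetonitrile.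

How often such an estimate holds was counted on some computed cases of the class; for further cases it may hold less often.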